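What could the forecaster see, and what lay out of its sight? It had the structures, the bonds that change, the level and the medium; it had no number of the calculation. The step as drawn is `C[C:8]#[C:7][C@@H:5](c1ccc(Br)cc1)[O:9][CH:6]=[CH2:1]>>C[C:8]([CH2:1][CH:6]=[O:9])=[C:7]=[CH:5]c1ccc(Br)cc1`. C5 carries the bromophenyl ring, a hydrogen, O9 and C7. C7 and C8 are the alkyne carbons, and C8 bears a methyl group. O9 links C5 to the vinyl carbons C6 and C1. Across the drawing, C1-C8 forms, O9-C5 breaks, C6-O9 rises to a double bond and C1-C6 drops to a single bond. C5, C7 and C8 end as the allene, and C6 and O9 end as the aldehyde group.

As drawn, from left to right, this step is a propargyl Claisen-type [3,3]-sigmatropic rearrangement to an allene. In the computed transition state, the group on the carbon losing its bond to oxygen is pseudo-axial: seen along the breaking bond, it lies nearer than that carbon's hydrogen to the carbon beyond the oxygen; the pseudo-equatorial arrangement was not computed, so this barrier is that of the pseudo-axial arrangement alone and is not shown to be the reaction's lowest.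

Two things had to be settled from the drawing alone: the barrier and the shape of the transition state. The forecaster reasoned that the aryl ring on C5 would spread out the positive character building there during the stretching of O9-C5. The forecaster thought that the oxygen taking on carbonyl character would stabilise the other end of the dipole. The para bromine was thought to change this picture only slightly. The forecaster argued that turning an alkyne into an allene should put the intrinsic barrier somewhat above that of the simplest parent step. It reasoned that the aryl stabilisation should pull the barrier back down. The forecaster guessed one figure for the barrier and one length each for C1-C8 and O9-C5. The forecaster argued that the new carbonyl group should make the step strongly exothermic. It reasoned that such a step would not have a late transition state. The forecaster concluded that bond cleavage would be roughly as advanced as bond formation. It judged that the transition state would be central.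

Now the calculation, one question at a time. Is there a single saddle point between the two ends? The saddle structure carries a single imaginary frequency of 363i cm-1, and the path runs in one stage.

How long is the new carbon-carbon bond? The calculation has C1-C8 at 1.52 Å at the product end of the path and C1-C8 at 2.45 Å at the transition state. The forecast of 2.30 Å for C1-C8 is 0.15 Å shorter than the calculated value and counts as a hit.

And the carbon-oxygen bond that breaks? It starts from O9-C5 at 1.43 Å at the reactant end of the path and reaches O9-C5 at 1.96 Å at the transition state. The forecast of 2.00 Å for O9-C5 is 0.04 Å longer than the calculated value and counts as a hit.

What does the energy say? What follows is electronic energy at ωB97M-V/def2-TZVP on geometries from B3LYP-D3(BJ)/def2-SVP in the gas phase wherever nothing else is named, with each barrier counted from the minimum at the reactant end of the path. The overall step comes with a reaction energy in electronic energy between the minima at the two ends of the path at ωB97M-V/def2-TZVP//B3LYP-D3(BJ)/def2-SVP in the gas phase that comes to -22.3 kcal/mol. And the climb itself? On the geometries optimised at B3LYP-D3(BJ)/def2-SVP, the saddle point's and those of the minima on both sides, the barrier in electronic energy above the minimum at the reactant end of the path in the gas phase comes to 22.9 kcal/mol at B3LYP-D3(BJ)/def2-SVP, 20.8 kcal/mol at B3LYP-D3(BJ)/6-31G(d), 21.0 kcal/mol at B3LYP-D3(BJ)/def2-TZVP, 29.9 kcal/mol at ωB97X-D/def2-TZVP and 30.3 kcal/mol at ωB97M-V/def2-TZVP. The blind forecast of 29.0 kcal/mol for the barrier in electronic energy above the minimum at the reactant end of the path at ωB97M-V/def2-TZVP//B3LYP-D3(BJ)/def2-SVP in the gas phase lies 1.3 kcal/mol under the calculated value and counts as a hit.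

What of a surrounding medium? Going from the gas phase to the SMD (solvation model based on density) continuum model of toluene at B3LYP-D3(BJ)/def2-SVP, in electronic energy, moves the barrier, counted from the minimum at the reactant end of the path, by 0.6 kcal/mol, which counts as about the same. Going from the gas phase to a conductor-like polarizable continuum model of acetonitrile at B3LYP-D3(BJ)/def2-SVP, in electronic energy, lowers the barrier, counted from the minimum at the reactant end of the path, by 1.1 kcal/mol.

How far has each bond changed at the transition state? The bond orders are of Wiberg's kind, in the IAO basis and the charges are IAO charges, at B3LYP-D3(BJ)/def2-SVP. The two reacting bonds show a bond order of 0.22 for C1-C8 at the transition state and a bond order of 0.39 for O9-C5. Along the rest of the ring stand a bond order of 1.38 for C6-O9, a bond order of 1.33 for C5-C7 and a bond order of 1.56 for C1-C6. C1-C8 has covered 22% of the way to its product bond order, and O9-C5 has covered 58% of the way to its product bond order. By this measure cleavage runs ahead of formation, whereas the forecaster had expected the two to be roughly level. On average the two forming and breaking bonds stand at 40% of their change in bond order. On the shape of the saddle structure, the blind forecast that the transition state would be central holds: this is a central transition state.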